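Question: follow the rearrangement `N[C:2](=O)/[N+:5]([O-:9])=[CH:1]\O>>N[C:2](=O)[CH:1](O)[N:5]=[O:9]` along its computed path, and say where the transition state lies, how high it is, and in what order the bonds change.

Answer. Begin with what the drawn structures show. In the reactant `N[C:2](=O)/[N+:5]([O-:9])=[CH:1]\O`, the nitrogen N5 carries a formal positive charge and three neighbours. One is the oxygen O9, which carries the formal negative charge. One is the carbonyl carbon C2, which also holds its own oxygen and an amino group. The third is the carbon C1, joined to N5 by a double bond and bearing a hydroxyl group and one hydrogen. In the product `N[C:2](=O)[CH:1](O)[N:5]=[O:9]`, the carbonyl carbon C2 sits on C1, and the formal charges are gone.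

The bonds that change can be read from this comparison. C1-C2 forms. C2-N5 breaks. C1-N5 drops to a single bond, and N5-O9 rises to a double bond. The carbamoyl group thus moves from the nitrogen to the neighbouring carbon, and the three reacting atoms C1, C2 and N5 make up a ring of three atoms at the transition state.

Three questions are open. Where on the path does the transition state lie? How high is it? Does the carbamoyl carbon let go of the nitrogen and take hold of the carbon in one motion, or one after the other?

Two conventions are needed to follow the path. For the energies, the level is B3LYP-D3(BJ)/def2-SVP in the gas phase and the energies are given in electronic energy, unless something else is named; a barrier is counted from the minimum at the reactant end of the path. For the bonds, by bond order is meant the Wiberg bond order in the IAO basis, by charge the IAO charge.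

Start near the reactant end, and look at the two distances from the migrating carbon C2, one to the nitrogen it sits on and one to the carbon it is to reach. In the calculation, at 2% of the stretch of the path in which the bonds change the electronic energy at B3LYP-D3(BJ)/def2-SVP in the gas phase is 11.9 kcal/mol above the minimum at the reactant end of the path, with C1-C2 at 2.39 Å (bond order 0.02), C2-N5 at 1.55 Å (0.81).

The next place to look is the top of the profile, with the same two distances in view. How do the two contacts of C2 stand there, and what is the energy? On the computed path, at 59% of that stretch the energy is 47.2 kcal/mol, with C1-C2 at 2.19 Å (bond order 0.25), C2-N5 at 2.10 Å (0.23).

This point is the saddle point: the transition state comes at 59% of the stretch of the path in which the bonds change. The height of the step comes out as a barrier of 47.2 kcal/mol in electronic energy above the minimum at the reactant end of the path at B3LYP-D3(BJ)/def2-SVP in the gas phase. A single-point energy on the same geometries yields a barrier of 46.7 kcal/mol in electronic energy above the minimum at the reactant end of the path at ωB97M-V/def2-TZVP//B3LYP-D3(BJ)/def2-SVP in the gas phase.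

That leaves the question of the sequence of the two sigma bonds at C2. Following their bond orders from one end to the other, along the path C1-C2 lags behind C2-N5.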